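`C[C@@H:1]1[CH:7]=[C:3](Br)[CH2:2][C:8]1=[O:4]`

Let us start with what is drawn on the board. We have a five-membered ring with a carbonyl group at C8, and O4 is its oxygen. On one side of C8 stands C1, which carries a methyl group and one hydrogen. On the other side stands C2, a methylene group. C2 is joined to C3, and C3 carries the bromine. C3 is bound by a double bond to C7, which bears one hydrogen, and C7 closes the ring back to C1. So both carbons that flank the carbonyl are saturated, and only C1 carries a group other than hydrogen.

Written out with its labels, the step runs `C[C@@H:1]1[CH:7]=[C:3](Br)[CH2:2][C:8]1=[O:4]>>C/[CH:1]=[CH:7]\[C:3](Br)=[CH2:2].[C-:8]#[O+:4]`.

As drawn, from left to right, this step is a cheletropic loss of carbon monoxide from a cyclic ketone to a diene.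

What must happen can be read from the two sides. C1-C8 breaks and C2-C8 breaks, and C8 leaves with O4 as carbon monoxide, drawn with a triple bond. In the chain that remains, C1-C7 rises to a double bond and C3-C2 rises to a double bond, while C7-C3 drops to a single bond. The bromine stays on C3 and the methyl group stays on C1.

Before any number goes up, let us hear a forecaster who had no calculation to look at. The forecaster reasoned that six electrons would take part and that the path should run through one transition state with no intermediate. The forecaster argued that the methyl group on C1 would stabilise developing radical or carbanion character better than the unsubstituted C2 could, but was mistaken about the carbanion, which a methyl group usually destabilises. It thought that C1-C8 would be the weaker bond and that the bromine-bearing C3 would do little to loosen C2-C8. The forecaster concluded that C1-C8 would change before C2-C8 and that C2-C8 would catch up beyond the saddle point. The forecaster assumed that freeing carbon monoxide would cost electronic energy and that the transition state would be central. The forecaster reasoned from parent five-membered ring ketones and expected the methyl and bromo substituents to trim the barrier only slightly.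

Now we walk the path itself. We need a convention for the energies first: barriers are counted from the minimum at the reactant end of the path; unless something else is named they are given in electronic energy, in the gas phase, at B3LYP-D3(BJ)/def2-SVP. Bond orders are Wiberg bond orders in the IAO basis.

At the saddle point there are two bonds to watch, the ones that tie C8 to C1 and to C2. 54% into the stretch of the path in which the bonds change, the electronic energy at B3LYP-D3(BJ)/def2-SVP in the gas phase stands at 56.1 kcal/mol above the minimum at the reactant end of the path; C1-C8 is 2.11 Å long (bond order 0.40), C2-C8 is 2.19 Å long (0.37). The transition state comes at 54% of the stretch of the path in which the bonds change. As for its place on the path, the blind forecast that the transition state would be central holds: judged by how far the bond changes have come, the transition state is central.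

How high does the saddle point stand? The climb comes out as a barrier of 56.1 kcal/mol in electronic energy above the minimum at the reactant end of the path at B3LYP-D3(BJ)/def2-SVP in the gas phase. Beside it stands a barrier of 59.2 kcal/mol in electronic energy above the minimum at the reactant end of the path at ωB97M-V/def2-TZVP//B3LYP-D3(BJ)/def2-SVP in the gas phase. The blind forecast of 44.0 kcal/mol for the barrier in electronic energy above the minimum at the reactant end of the path at B3LYP-D3(BJ)/def2-SVP in the gas phase lies 12.1 kcal/mol under the calculated value.

How many stages does the path have? The blind forecast that the path would run in one stage holds: the path has a single stage.

Now the two breaking bonds side by side. Do they go in turn, or do they go in the same stretch of the path? For each bond we ask where the midpoint of its change lies. C1-C8 reaches half of its change at 49% of the stretch of the path in which the bonds change, and C2-C8 reaches half of its change at 46% of that stretch. At the saddle point, C2-C8 and C1-C8 are about equally far along at the transition state. The sequence of the two bonds, then: the blind forecast that C1-C8 would change before C2-C8 along the path stays open: the calculation does not settle it.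

Next we follow the same two bonds past the saddle point, to the far edge of the stretch in which they change. We look at the distance from C8 to each ring carbon there, and at what is left of each bond order. 99% into the stretch of the path in which the bonds change, the electronic energy at B3LYP-D3(BJ)/def2-SVP in the gas phase stands at 39.4 kcal/mol above the minimum at the reactant end of the path; C1-C8 is 2.60 Å long (bond order 0.06), C2-C8 is 2.66 Å long (0.06).

The point at 99% of that stretch is not the path's end: its energy stands 11.8 kcal/mol above the minimum at the product end of the path. The calculation gives a reaction energy of 27.6 kcal/mol in electronic energy between the minima at the two ends of the path at B3LYP-D3(BJ)/def2-SVP in the gas phase.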